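The starting molecule is `C/C=C(/C)[C-]=[NH2+]`; with labels on the atoms that take part it is written `C/[CH:4]=[C:6](\[C-:7]=[NH2+:5])[CH3:3]`. As drawn it is an open chain of five carbons and one nitrogen, and it holds no ring. C4 carries H4 and an unlabelled methyl group and is double-bonded to C6. C6 carries the methyl carbon C3 and is single-bonded to C7. C7 has two neighbours, C6 and N5, and no hydrogen. It is drawn with a negative formal charge and a double bond to N5. N5 bears two hydrogens and a positive formal charge.

One atom, one label, from the first structure to the last: that is our bookkeeping. Among like atoms of a molecule the calculations do not say which one carries a label on. From the first structure to the last, by the labels: C4-C3 and C6-H4 are there at the end and were not at the start; C3-C6 and C4-H4 were there at the start and are not at the end. Which of these changes belongs to which step? What molecule stands at the joint of the two steps? How high is each barrier, and how far has each changing bond come at its saddle point?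

In step 1 C4-C3 forms and C3-C6 breaks. The methyl carbon C3 is bonded to C6 in the reactant and to the neighbouring C4 in the product. The product is `CC(C)C#CN`, written with labels as `C[CH:4]([C:6]#[C:7][NH2:5])[CH3:3]`. C4 now has four single bonds: to H4, to C3, to the unlabelled methyl group and to C6. It is the central carbon of an isopropyl group. C4-C6 drops to a single bond. C6 has two neighbours, C4 and C7, and is drawn with a triple bond to C7. N5-C7 drops to a single bond, and neither atom is drawn with a formal charge, so N5 is an amino nitrogen on a carbon of the triple bond. At the saddle point three of the five atoms whose bonds change, namely C3, C4 and C6, form a ring, and a bond that changes lies outside it. How long are the two bonds to C3 there? The optimised structure has lengths of 1.83 Å for C3-C6 and 2.01 Å for C4-C3 at the saddle point of step 1. In what comes next, by bond order is meant the Wiberg bond order in the IAO basis, by charge the IAO charge, at B3LYP-D3(BJ)/def2-SVP on the data set's geometries. For the two bonds to C3 the analysis gives a bond order of 0.52 for C3-C6 at the saddle point of step 1 and a bond order of 0.47 for C4-C3. The other three changing bonds show a bond order of 1.30 for C4-C6, a bond order of 1.81 for C6-C7 and a bond order of 1.38 for N5-C7. What does this methyl shift cost in energy?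

What is given here are electronic energies, without zero-point or thermal corrections, at B3LYP-D3/TZVP in the gas phase, and a barrier counts from the molecule before its step, optimised on its own. Energies: the RGD1 data set's own, at B3LYP-D3/TZVP; bond orders and charges: ours, at B3LYP-D3(BJ)/def2-SVP on its geometries; the set tied each saddle point to its reaction by a trained classifier and reports no path followed from any of them at a DFT level. The data set lists steps 1 and 2 in the opposite direction: there the side told here as the reactant is listed as the product, and the barrier told here is counted from the data set's own energies of the saddle point and of that side. The calculation finds a barrier of 60.4 kcal/mol for step 1. The energy balance is a reaction energy of -11.4 kcal/mol for step 1. The way back has a reverse barrier of 71.8 kcal/mol for step 1.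

The reactant of the second step is `C[CH:4]([CH3:3])[C:6]#[C:7][NH2:5]`. In step 2 C6-H4 forms and C4-H4 breaks. H4 is bonded to C4 in the reactant and to the neighbouring C6 in the product. The product is `CC(C)=C[C-]=[NH2+]`, written with labels as `C[C:4](=[CH:6][C-:7]=[NH2+:5])[CH3:3]`. C4 carries two methyl groups, C3 and the unlabelled one, and no hydrogen. C4-C6 rises to a double bond. C6 carries the former H4 and has C4 and C7 as its carbon neighbours. C6-C7 drops to a single bond. N5-C7 rises to a double bond, and the drawing puts a negative formal charge on C7 and a positive one on N5, which keeps its two hydrogens. At the saddle point three of the five atoms whose bonds change, namely H4, C4 and C6, form a ring, and a bond that changes lies outside it. Where does H4 stand between its two carbons there? The computed geometry shows lengths of 1.45 Å for C4-H4 and 1.25 Å for C6-H4 at the saddle point of step 2. The two bonds to H4 come out with a bond order of 0.38 for C4-H4 and a bond order of 0.50 for C6-H4. Beside them stand a bond order of 1.29 for C4-C6, a bond order of 1.83 for C6-C7 and a bond order of 1.39 for N5-C7. In the calculation this hydrogen shift has a barrier of 61.3 kcal/mol for step 2. Its energy balance is a reaction energy of 7.4 kcal/mol for step 2. The way back comes with a reverse barrier of 54.0 kcal/mol for step 2.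

What does the energy profile look like when the two steps are laid end to end on one scale?

The data set computed each step by itself, as a separate entry. Laying them end to end is our doing: one entry's product is the next entry's reactant, and its energies in the two entries agree within 0.05 kcal/mol. Nothing in the numbers says that a molecule would take this road. On the two barriers: step 2's barrier, 61.3 kcal/mol, is the largest, but step 1's, 60.4 kcal/mol, lies within 3.0 kcal/mol of it: no step of this chain is called the slowest. For the chain as a whole, the largest rise from a point of this chain to a later saddle point is 61.3 kcal/mol, from the product of step 1 to the saddle point of step 2. On the common scale, the saddle point of step 2 lies 49.9 kcal/mol above the starting molecule: the product of step 1 lies 11.4 kcal/mol below the starting molecule, and step 2's barrier of 61.3 kcal/mol comes on top of that. As to the third structure, the end of this chain lies 4.0 kcal/mol below the starting molecule. As to the top, no point of this chain lies higher than the saddle point of step 1, 60.4 kcal/mol above the starting molecule.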